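The bonds to be made and broken stand in the labelled reaction `C[N+:1](C)(C)[N-:8][C:7](=[O:3])[CH2:4]C#N>>C[N:1](C)C.N#C[CH2:4][N:8]=[C:7]=[O:3]`: C4-N8 is made, while C4-C7 and N8-N1 are broken. As drawn, from left to right, this step is a Curtius-type rearrangement of an N-acyl aminimide, the carbon group passing from the acyl carbon to nitrogen as the tertiary amine leaves. The reactant `C[N+:1](C)(C)[N-:8][C:7](=[O:3])[CH2:4]C#N` carries two formal charges on neighbouring nitrogen atoms. N1 bears three methyl groups and a formal positive charge, and N8 bears a formal negative charge. N8 is also bonded to the acyl carbon C7, which has three neighbours: N8, a doubly bonded O3 and the methylene carbon C4. C4 carries two hydrogens and a cyano group. N1 leaves with its three methyl groups as trimethylamine, `C[N:1](C)C`, in which N1 is neutral. The other product, `N#C[CH2:4][N:8]=[C:7]=[O:3]`, is an isocyanate. In it, C4 is bonded to N8, and N8 bears no formal charge. C7-N8 rises to a double bond. C7 has two neighbours in this product, N8 and O3, each joined to it by a double bond.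

Barriers are told in electronic energy, at B3LYP-D3(BJ)/def2-SVP; every structure stays as optimised in the gas phase; a solvent model changes the energy alone; as its zero a barrier has the reactant at its lowest located minimum. In the gas phase this step's barrier is 35.8 kcal/mol; in a conductor-like polarizable continuum model of toluene it is 39.3 kcal/mol: a change of +3.5 kcal/mol. Across the 33 steps counted in this class, a median shift of +2.9 kcal/mol is found, and a span of +2.3 kcal/mol to +3.2 kcal/mol for eight of ten; this step, itself counted, lies above that span. If a further step of this class is in question, the barrier in the gas phase plus 2.9 kcal/mol serves as the estimate of the one in the conductor-like model of toluene; the margin on that is 0.6 kcal/mol, the farthest that the span runs from its median; the margin is as wide as the shift scatters in the class and says nothing of a model's accuracy. This step's barrier by the rule is 35.8 kcal/mol plus 2.9 kcal/mol, which is 38.7 kcal/mol, and the calculation in the conductor-like model of toluene has 39.3 kcal/mol, a distance of 0.6 kcal/mol, inside the margin; had nothing been added, 3.5 kcal/mol would lie between the two; a step past the span's end nearer the median may still be inside the margin, which goes by the longer side.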